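I start from the drawing as it stands: `CC(=O)[C:5]([CH:8]=[CH2:3])=[CH2:6].FC[CH:1]=[O:7]>>CC(=O)[C:5]1=[CH:8][CH2:3][C@@H:1](CF)[O:7][CH2:6]1`. The acetyl group sits on C5, next to the methylene end C6, and C3 is the other methylene end. The fluoromethyl group sits on the aldehyde carbon C1, next to O7. I pair the ends. C3-C1 forms and C6-O7 forms, so two new bonds close a ring of six atoms. C5-C6 drops to a single bond, and C3-C8 drops to a single bond. C8-C5 rises to a double bond. C1-O7 drops to a single bond. The step drawn here, read from left to right, is a hetero-Diels-Alder reaction of a diene with a heterodienophile.

Now the height of the climb, from the structures alone. The forecaster reasoned that the acetyl group would weaken the diene's donation into the carbonyl carbon. The forecaster thought that the fluoromethyl group would make that carbon more electrophilic and partly compensate. The forecaster argued that a strong carbonyl pi bond and a moderately strong new carbon-oxygen bond would make this step harder than an all-carbon cycloaddition. For the overall energy, the forecaster reasoned that two pi bonds would become two sigma bonds and that the product would keep an enone conjugation. The forecaster judged that the step should be clearly downhill yet less so than an all-carbon cycloaddition.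

I commit to one convention. Here the level is ωB97M-V/def2-TZVP//B3LYP-D3(BJ)/def2-SVP in the gas phase, energies are told in electronic energy and a barrier is measured from the separated molecules, save where something else is named. The calculation finds a barrier that comes to 17.1 kcal/mol in electronic energy above the separated molecules at ωB97M-V/def2-TZVP//B3LYP-D3(BJ)/def2-SVP in the gas phase. The blind forecast of 24.0 kcal/mol for the barrier in electronic energy above the separated molecules at ωB97M-V/def2-TZVP//B3LYP-D3(BJ)/def2-SVP in the gas phase came out 6.9 kcal/mol too high.

I compare levels on the same geometries. The barrier in electronic energy above the separated molecules in the gas phase, always with the saddle point and the minima on both sides as optimised at B3LYP-D3(BJ)/def2-SVP, comes to 11.3 kcal/mol at B3LYP-D3(BJ)/def2-SVP, 10.6 kcal/mol at B3LYP-D3(BJ)/6-31G(d), 15.5 kcal/mol at M06-2X/6-311+G(d,p), 14.8 kcal/mol at ωB97X-D/def2-SVP and 17.1 kcal/mol at ωB97M-V/def2-TZVP. I take the same functional on another basis set, where from B3LYP-D3(BJ)/def2-SVP to B3LYP-D3(BJ)/6-31G(d)//B3LYP-D3(BJ)/def2-SVP the barrier, counted from the separated molecules, moves by 0.7 kcal/mol: the two values count as about the same; both barriers are in electronic energy in the gas phase. I turn to another functional and basis set, where from B3LYP-D3(BJ)/def2-SVP to M06-2X/6-311+G(d,p)//B3LYP-D3(BJ)/def2-SVP the barrier, counted from the separated molecules, rises by 4.2 kcal/mol; both barriers are in electronic energy in the gas phase. I keep the basis set of the geometry and change the functional, and from B3LYP-D3(BJ)/def2-SVP to ωB97X-D/def2-SVP//B3LYP-D3(BJ)/def2-SVP the barrier, counted from the separated molecules, rises by 3.5 kcal/mol; both barriers are in electronic energy in the gas phase.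

Where does the step lead? The path ends with a reaction energy of -21.2 kcal/mol in electronic energy between the minima at the two ends of the path at ωB97M-V/def2-TZVP//B3LYP-D3(BJ)/def2-SVP in the gas phase. The same path has a reaction energy of -20.4 kcal/mol in electronic energy between the minima at the two ends of the path at B3LYP-D3(BJ)/def2-SVP in the gas phase. The two sides show a reaction energy of -35.1 kcal/mol in electronic energy between the separate, relaxed molecules of the two sides at ωB97M-V/def2-TZVP//B3LYP-D3(BJ)/def2-SVP in the gas phase. The blind forecast of -22.0 kcal/mol for the reaction energy in electronic energy between the separate, relaxed molecules of the two sides at ωB97M-V/def2-TZVP//B3LYP-D3(BJ)/def2-SVP in the gas phase came out 13.1 kcal/mol too high.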